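Which bonds change in the step `C[C@H:2](OC(F)(F)F)[C:1](=O)[CH:9]=[N+:4]=[N-:6]>>C[C@H:2](OC(F)(F)F)[CH:9]=[C:1]=O.[N:4]#[N:6]`, and where does the calculation place this step within its class?

The step drawn here, read from left to right, is a Wolff rearrangement.

One bond has to be made, C2-C9, and two have to be broken, C2-C1 and C9-N4. The left side holds a single molecule, a diazo ketone. Its carbonyl carbon C1 carries the oxygen and is bonded to both C2 and C9. C2 is a stereocentre bearing a methyl group, a trifluoromethoxy group and a hydrogen. C9 bears a hydrogen and the diazo group, in which N4 carries the formal positive charge and N6 the formal negative charge. The right side holds two molecules. One is a ketene, in which C1 is bonded only to the oxygen and to C9, while C9 bears a hydrogen and C2. The other is dinitrogen, made of N4 and N6, with no formal charges. C2 passes from C1 to C9, and N4 leaves C9 with N6 still attached. C1-C9, drawn single on the left, rises to a double bond. N4-N6, drawn double on the left, is a triple bond on the right.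

Reaction energies are differences between the separate, relaxed molecules of the two sides; all energies are electronic energies in the gas phase; the geometries come from B3LYP-D3(BJ)/def2-SVP and stay the same at both levels.

The reaction energy of this step is -22.7 kcal/mol at B3LYP-D3(BJ)/def2-SVP, -34.3 kcal/mol at ωB97M-V/def2-TZVP: the reaction energy shifts by -11.6 kcal/mol.

Within the class, over 110 counted steps, the shift has a median of -11.2 kcal/mol, eight of ten from -12.1 kcal/mol to -10.9 kcal/mol; this step is among those counted and lies inside that span.

With a further step of this class in hand, the reaction energy at ωB97M-V/def2-TZVP is estimated as the one at B3LYP-D3(BJ)/def2-SVP less 11.2 kcal/mol; 0.9 kcal/mol is the margin, that span's farthest reach from its median; that margin is on the change of level alone.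

On this step: -22.7 kcal/mol less 11.2 kcal/mol gives -33.9 kcal/mol, against -34.3 kcal/mol at ωB97M-V/def2-TZVP, a gap of 0.4 kcal/mol, inside the margin.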